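Two bonds have to be made in `[CH:6]#[N+:5][O-:7].COC[C:3](C(F)F)=[O:1]>>COC[C@@:3]1(C(F)F)[O:7][N:5]=[CH:6][O:1]1`: C6-O1 and O7-C3. As drawn, from left to right, this step is a 1,3-dipolar cycloaddition of a nitrile oxide to a carbonyl group. One molecule, `[CH:6]#[N+:5][O-:7]`, is the parent nitrile oxide. In it, C6 carries one hydrogen and a triple bond to N5, N5 carries the formal positive charge, and O7, bonded to N5, carries the formal negative charge. The other molecule, `COC[C:3](=[O:1])C(F)F`, is a ketone. Its C3 is double-bonded to O1 and bears two different groups: a difluoromethyl group, whose carbon holds two fluorine atoms and one hydrogen, and a methoxymethyl group, whose ether oxygen stands one carbon away from C3. Every atom of both molecules ends up in the one product. The three-atom unit C6, N5, O7 meets the two-atom unit C3, O1, and the labels say which way round: C6 is the end that bonds to O1, and O7 is the end that bonds to C3. No bond is drawn as breaking outright. C6-N5 drops from a triple to a double bond, and O1-C3 drops to a single bond in the same step. N5 and O7 remain joined. At the transition state the reacting atoms form a ring of five atoms. The product `COC[C@@:3]1(C(F)F)[O:7][N:5]=[CH:6][O:1]1` holds a new ring of five atoms, running C3, O7, N5, C6, O1 and back to C3. Its C3 now bears four different groups and is drawn with one defined configuration, C6 keeps its hydrogen, and the formal charges of N5 and O7 are gone. Barriers from the separated molecules, in electronic energy, in the gas phase, on geometries optimised at B3LYP-D3(BJ)/def2-SVP. The barrier of this step: 15.5 kcal/mol at B3LYP/def2-SVP; 10.3 kcal/mol at B3LYP-D3(BJ)/def2-SVP; the move, -5.2 kcal/mol. The 42 steps of its class computed alike show -5.4 kcal/mol in the median for that change, eight of ten between -6.5 kcal/mol and -4.8 kcal/mol: this step lies inside that span. What to allow for on a next step of this class computed alike: 1.1 kcal/mol around the barrier at B3LYP/def2-SVP with the class's median added, as in eight of ten or more of these steps. For this step the sum is 10.1 kcal/mol and the barrier at B3LYP-D3(BJ)/def2-SVP 10.3 kcal/mol: 0.2 kcal/mol apart, within the allowance; taken as it is, the barrier at B3LYP/def2-SVP misses that at B3LYP-D3(BJ)/def2-SVP by 5.2 kcal/mol; this step is itself among the 42 steps counted.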